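`Clc1ccccc1[N:1]=[N+:7]=[N-:8].C/[CH:2]=[CH:9]\C=O`

The ring in which the bonds change holds five atoms, N1, N7, N8, C9 and C2, and the step that builds it is drawn as `Clc1ccccc1[N:1]=[N+:7]=[N-:8].C/[CH:2]=[CH:9]\C=O>>C[C@@H:2]1[N:1](c2ccccc2Cl)[N:7]=[N:8][C@@H:9]1C=O`. The step drawn here, read from left to right, is a 1,3-dipolar cycloaddition of an azide to an alkene. Partner A is `[N-:8]=[N+:7]=[N:1]c1ccccc1Cl`, which bears N1, N7 and N8, and partner B is `C/[CH:2]=[CH:9]\C=O`, which bears C2 and C9.

Read from the drawing, two bonds form, N1-C2 and N8-C9, and they close the ring. C2-C9 drops to a single bond, and N1-N7 drops to a single bond as well. N7 and N8 stay bonded to each other, and that link is drawn double on both sides. Of the ring atoms, N1 carries the benzene ring, whose chlorine stands on the carbon next to the one bonded to N1. C2 carries a methyl group and C9 the aldehyde group, while N8 carries no substituent at all.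

Several questions stand open. How close have the ring atoms come at the saddle point? Has one new bond come further than the other? How far have the old bonds given way? Which partner gives electrons to which? How high is the barrier, and where does the step end?

The optimised structure has lengths of 2.05 Å for N1-C2 and 2.18 Å for N8-C9 at the transition state. Once the ring has closed, the path ends with an N1-C2 distance of 1.48 Å at the product end of the path and an N8-C9 distance of 1.48 Å. The bond orders are of Wiberg's kind, in the IAO basis and the charges are IAO charges, at B3LYP-D3(BJ)/def2-SVP. On that scale, the bond order of N1-C2 at the transition state, 0.39, and that of N8-C9, 0.35, are about the same. Inside the partners, the calculation has an N1-N7 bond order of 1.35 at the transition state, a C2-C9 bond order of 1.41 and an N8-N7 bond order of 2.12. The two forming bonds have made 38% of their change in bond order on average, and the two are tied by a synchronicity of 0.92 at the transition state. Where does this place the saddle point between reactants and product? The saddle point is early.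

For the flow of electrons, the frontier orbitals offer one measure: the gap from the HOMO of partner B to the LUMO of partner A at B3LYP-D3(BJ)/def2-SVP, 5.6 eV, is larger than the gap from the HOMO of partner A to the LUMO of partner B at B3LYP-D3(BJ)/def2-SVP, 4.6 eV. The charges offer another, with a net charge of -0.01 e on partner A at the transition state beside a net charge of 0.01 e on partner B at the transition state.

Does the path pause anywhere between the separated partners and the ring? The path has a single stage. The energies come next, and the level is ωB97M-V/def2-TZVP//B3LYP-D3(BJ)/def2-SVP in the gas phase, the energies are given in electronic energy and a barrier is counted from the separated molecules, unless something else is named. The climb to the saddle point comes out as a barrier that comes to 13.8 kcal/mol above the separated molecules, in electronic energy at ωB97M-V/def2-TZVP//B3LYP-D3(BJ)/def2-SVP in the gas phase. The step ends with a -30.5 kcal/mol reaction energy between the separate, relaxed molecules of the two sides, in electronic energy at ωB97M-V/def2-TZVP//B3LYP-D3(BJ)/def2-SVP in the gas phase.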